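To the forecaster, the first thing to see in `C[C:1](=[CH2:6])[C:5](F)=[CH2:9].C1CC([CH:8]=[O:7])C1>>C[C:1]1=[C:5](F)[CH2:9][O:7][C@@H:8](C2CCC2)[CH2:6]1` was a diene offering four atoms, C6, C1, C5 and C9, to the two atoms of a carbon-oxygen double bond, C8 and O7. As drawn, from left to right, this step is a hetero-Diels-Alder reaction of a diene with a heterodienophile. Partner A is `[CH2:6]=[C:1](C)[C:5](=[CH2:9])F`, which bears C1, C5, C6 and C9, and partner B is `[O:7]=[CH:8]C1CCC1`, which bears O7 and C8.

The drawing itself fixes what has to change. Two bonds form, C6-C8 and C9-O7, and they close a ring that runs through C1, C5, C9, O7, C8 and C6. On the same drawing, C1-C5 rises to a double bond, C6-C1 drops to a single bond, C5-C9 drops to a single bond, and C8-O7 drops to a single bond. The methyl group stands on C1, the fluorine on C5 and the cyclobutyl ring on C8.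

The forecaster pictured C8 as the electrophilic end of the aldehyde and O7 as its nucleophilic end. It reasoned that the methyl group on C1 would push electron density to the terminus C6, and that C6 would be the more nucleophilic end of the diene. The forecaster assumed that the fluorine on C5 would withdraw inductively and leave C9 less nucleophilic. The best electronic match should therefore be C6 reaching toward C8. That contact was expected to be the more developed one at the transition state, with C9-O7 expected to remain long.

An unactivated aliphatic aldehyde should be a poor dienophile, since no neighbouring electron-withdrawing group would polarize its carbonyl. The forecaster judged the diene to be only modestly donating, and it thought the fluorine would add a small penalty. The forecaster concluded that the barrier should stand near the upper range for thermal cycloadditions. The forecaster reasoned that one advanced bond and one long bond would average to a central position, with the transition state neither early nor late in overall progress.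

Three questions can now be put to the calculation: how high the saddle point lies, how long the two forming bonds are there, and how far the reaction has come at that point. Unless something else is named, barriers are counted from the separated molecules and given in electronic energy with zero-point energy, in the gas phase, at ωB97M-V/def2-TZVP//B3LYP-D3(BJ)/def2-SVP.

The path runs in one stage, and the saddle point located on it has a single imaginary frequency of 601i cm-1. For the height of this saddle point the calculation gives a barrier of 28.4 kcal/mol in electronic energy with zero-point energy above the separated molecules at ωB97M-V/def2-TZVP//B3LYP-D3(BJ)/def2-SVP in the gas phase. The blind forecast of 26.5 kcal/mol for the barrier in electronic energy with zero-point energy above the separated molecules at ωB97M-V/def2-TZVP//B3LYP-D3(BJ)/def2-SVP in the gas phase came out 1.9 kcal/mol too low, which counts as a hit. The other end of the step stands at a reaction energy of -22.4 kcal/mol in electronic energy with zero-point energy between the separate, relaxed molecules of the two sides at ωB97M-V/def2-TZVP//B3LYP-D3(BJ)/def2-SVP in the gas phase. Across the two partners, the frontier orbitals leave a gap of 5.7 eV from the HOMO of partner A to the LUMO of partner B at B3LYP-D3(BJ)/def2-SVP and a gap of 5.9 eV from the HOMO of partner B to the LUMO of partner A at B3LYP-D3(BJ)/def2-SVP.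

The geometry comes next. For the new carbon-carbon contact, the optimised structure has a C6-C8 distance of 2.00 Å at the transition state, set against a C6-C8 distance of 1.53 Å at the product end of the path. The blind forecast of 2.05 Å for C6-C8 at the transition state came out 0.05 Å too long, which counts as a hit. The new contact to oxygen shows a C9-O7 distance of 2.04 Å, set against a C9-O7 distance of 1.41 Å at the product end of the path. The blind forecast of 2.35 Å for C9-O7 at the transition state came out 0.31 Å too long.

There remains the question of how far the reaction has come at the saddle point. Bond orders are Wiberg bond orders in the IAO basis and charges are IAO charges, at B3LYP-D3(BJ)/def2-SVP. The two forming bonds carry a C6-C8 bond order of 0.50 at the transition state and a C9-O7 bond order of 0.36. Within partner A, the computed structure has a C1-C5 bond order of 1.35, a C6-C1 bond order of 1.36 and a C5-C9 bond order of 1.45. The carbonyl of partner B shows a C8-O7 bond order of 1.41. At one end of that carbonyl stands 0.27 e on C8 at the reactant end of the path, and then 0.16 e on C8 at the transition state. At its other end stands -0.38 e on O7 at the reactant end of the path, and then -0.45 e on O7 at the transition state. On the diene side there is -0.35 e on C9 at the reactant end of the path, and then -0.18 e on C9 at the transition state. C6-C8 makes up 68% of the stretching of the two forming bonds in the imaginary mode, and C9-O7 makes up 32% of the stretching of the two forming bonds in the imaginary mode. The two forming bonds also define a synchronicity of 0.83 at the transition state. C6-C8 has made 51% of its change in bond order at the transition state, and C9-O7 has made 36% of its change in bond order. The two forming bonds have made 43% of their change in bond order on average. The blind forecast that the transition state would be central holds: the saddle point is central.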